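`CC(C)[C:4]1=[C:7](C(C)(C)C)[O:9][C:6](=[O:8])[C:3]1=[O:10]`

The bonds to deal with are O9-C6 and C6-C3, in `CC(C)[C:4]1=[C:7](C(C)(C)C)[O:9][C:6](=[O:8])[C:3]1=[O:10]>>CC(C)[C:4]([C:7](C(C)(C)C)=[O:9])=[C:3]=[O:10].[C-:6]#[O+:8]`. As drawn, from left to right, this step is a loss of carbon monoxide from a furan-2,3-dione to an alpha-oxoketene.

The left side is one molecule, `CC(C)[C:4]1=[C:7](C(C)(C)C)[O:9][C:6](=[O:8])[C:3]1=[O:10]`: a five-membered ring with one oxygen in it and two carbonyl groups next to each other. C6 is the carbonyl carbon that carries O8, and it is the atom shared by the two bonds that break. C3 is the ketone carbon, with O10 as its oxygen. The ring's carbon-carbon double bond is C4-C7, with an isopropyl group on C4 and a tert-butyl group on C7.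

O9-C6 breaks and C6-C3 breaks, and C6 and O8 are cut out of the ring as a unit. The right side holds two molecules. One is carbon monoxide, `[C-:6]#[O+:8]`, made of C6 and O8 alone: C6-O8 rises to a triple bond, drawn with a formal negative charge on C6 and a formal positive charge on O8. The other is the open chain `CC(C)[C:4](=[C:3]=[O:10])[C:7](=[O:9])C(C)(C)C`. No two atoms that were apart on the left are newly joined on the right. O9-C7 rises to a double bond, the ketone carbonyl of the chain. C4-C7 drops to a single bond. C3-C4 rises to a double bond, which makes the ketene end of the chain, with C3 at its centre.

A reaction energy here is the product side's energy less the reactant side's, taken between the separate, relaxed molecules of the two sides; throughout this class one molecule becomes two; the level is B3LYP-D3(BJ)/def2-SVP in the gas phase, for geometries and harmonic frequencies too. This step has an electronic reaction energy of 20.7 kcal/mol; with zero-point energy it stands at 16.5 kcal/mol: a correction of -4.2 kcal/mol. The correction is a change in zero-point energy, the energy that every vibration keeps even at absolute zero: one molecule ends as two, so some vibrations have turned into free motion, and the product side holds less zero-point energy. For the 8,144 computed steps of whatever class in which one molecule becomes two, the largest with 24 non-hydrogen atoms, the middle one of the corrections is -3.8 kcal/mol; four in five stay between -5.0 kcal/mol and -2.4 kcal/mol; for any such step of a class not counted here: take 3.8 kcal/mol off its electronic reaction energy; margin 1.4 kcal/mol. Narrowed to this class (350 counted steps) the median correction is -4.3 kcal/mol and four in five fall between -4.5 kcal/mol and -3.9 kcal/mol; this step lies inside that range. With the class known, take 4.3 kcal/mol off a further step's electronic reaction energy to get the one with zero-point energy, with a margin of 0.4 kcal/mol, as far as that range reaches from the median; what the margin covers is the correction's spread, not the error of a reaction energy. Here the rule by the count of molecules yields 16.9 kcal/mol and the calculation 16.5 kcal/mol: a gap of 0.4 kcal/mol, inside that rule's margin of 1.4 kcal/mol. The class's rule on this step: 20.7 kcal/mol less 4.3 kcal/mol gives 16.4 kcal/mol, 0.1 kcal/mol from the computed 16.5 kcal/mol, inside the class's margin of 0.4 kcal/mol; the nearer estimate is the class's.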